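Bonds to be made and broken, named by their atom labels, are read from the reaction `O=[C:6]=[CH:1]Cl.CO[CH:7]=[C:2]=O>>CO[C@@H:7]1[C:6](=O)[C@@H:1](Cl)[C:2]1=O`. The step drawn here, read from left to right, is a [2+2] cycloaddition of two ketenes to a cyclobutane-1,3-dione. C1-C2 and C6-C7 form, C1-C6 drops to a single bond, and C7-C2 drops to a single bond. The left-hand molecule, `O=[C:6]=[CH:1]Cl`, is a ketene in which C6 carries the oxygen and C1 carries chlorine and one hydrogen. The right-hand molecule, `CO[CH:7]=[C:2]=O`, is a second ketene in which C2 carries the oxygen and C7 carries a methoxy group and one hydrogen. Each new bond joins the oxygen-bearing carbon of one ketene to the substituted carbon of its partner. The product, `CO[C@@H:7]1[C:6](=O)[C@@H:1](Cl)[C:2]1=O`, is a four-membered carbocycle with ketone groups at two opposite ring positions. C1 and C7 are drawn with defined configuration. One set of geometries, optimised at B3LYP-D3(BJ)/def2-SVP, serves both levels; reaction energies are differences between the separate, relaxed molecules of the two sides; the comparison is of electronic energies in the gas phase. For this step the calculation gives a reaction energy of -36.1 kcal/mol at B3LYP-D3(BJ)/def2-SVP and of -30.2 kcal/mol at B3LYP-D3(BJ)/def2-TZVP: a shift of +5.9 kcal/mol. Within the class, over 52 counted steps, the shift has its median at +6.9 kcal/mol; +6.0 kcal/mol to +8.0 kcal/mol holds eight of ten; this step is not among those counted; it lies under that span. As to a further step of the class, its reaction energy at B3LYP-D3(BJ)/def2-SVP plus 6.9 kcal/mol stands for the one at B3LYP-D3(BJ)/def2-TZVP, usually to within 1.1 kcal/mol, that span's farthest reach from its median; it is the shift's spread that the margin measures: how near either level comes to the true value is another matter. On this step: -36.1 kcal/mol plus 6.9 kcal/mol gives -29.2 kcal/mol; at B3LYP-D3(BJ)/def2-TZVP the calculation gives -30.2 kcal/mol, 1.0 kcal/mol away, inside the margin; a step beyond the span's end nearer the median can still lie inside the margin, which is the span's longer side.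

How often such an estimate holds was counted on some computed cases of the class; for further cases it may hold less often.

B3LYP-D3(BJ)/def2-TZVP puts this step's reaction energy too high: on the same geometries ωB97M-V/def2-TZVP gives -36.0 kcal/mol.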